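`CC(=O)C1=CC(=O)[CH:2]=[CH:9]C1=O.FC(F)(F)[C:4](=[O:6])[O:7][OH:3]`

On the alkene side, C2 and C9 each carry one hydrogen, and each is bonded to a ketone carbonyl carbon of the ring. An acetyl group sits on the ring carbon next to the carbonyl that neighbours C9. On the peracid, O3 carries H3 and is bonded to O7. O7 is bonded to C4, which also holds the carbonyl oxygen O6 and carries the trifluoromethyl group. The reaction as drawn is `CC(=O)C1=CC(=O)[CH:2]=[CH:9]C1=O.FC(F)(F)[C:4](=[O:6])[O:7][OH:3]>>CC(=O)C1=CC(=O)[C@@H:2]2[C@H:9](C1=O)[O:3]2.FC(F)(F)[C:4]([OH:6])=[O:7]`. The step drawn here, read from left to right, is an epoxidation of an alkene by a peracid (the Prilezhaev reaction). Across the arrow, C2-O3 and C9-O3 form, O3-O7 and O3-H3 break, and H3-O6 forms. C2-C9 and C4-O6 each drop to a single bond, and O7-C4 gains double-bond character.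

The forecaster reasoned that the barrier would depend on how well the alkene could donate electron density into the stretching oxygen-oxygen bond. The forecaster expected the flanking carbonyl groups and the acetyl group to make this alkene a poor donor, and that should raise the barrier. It reasoned that the trifluoromethyl group would make the departing acid fragment a much better acceptor. The forecaster expected this to ease the oxygen-oxygen cleavage and to offset part of the alkene's weakness. The forecaster judged that the barrier would land above that of an ordinary alkene facing a mild peracid. For the energy of reaction, the forecaster reasoned that trading a weak oxygen-oxygen bond, a carbon-carbon pi bond and the peracid's oxygen-hydrogen bond for two strong carbon-oxygen bonds and a new oxygen-hydrogen bond would make the step strongly downhill. It expected the new three-membered ring and the lost conjugation to take back a portion.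

What follows is electronic energy at ωB97M-V/def2-TZVP on geometries from B3LYP-D3(BJ)/def2-SVP in the gas phase, with each barrier counted from the separated molecules, wherever nothing else is named. This step has a 25.0 kcal/mol barrier at ωB97M-V/def2-TZVP//B3LYP-D3(BJ)/def2-SVP in the gas phase, in electronic energy, above the separated molecules. The blind forecast of 21.0 kcal/mol for the barrier in electronic energy above the separated molecules at ωB97M-V/def2-TZVP//B3LYP-D3(BJ)/def2-SVP in the gas phase was 4.0 kcal/mol too low.

Where the count begins is the next question. A second starting point is the complex that the two molecules form, and there the calculation gives a 31.8 kcal/mol barrier at ωB97M-V/def2-TZVP//B3LYP-D3(BJ)/def2-SVP in the gas phase, in electronic energy, above the complex of the two partners. Counted from the complex of the two partners the barrier in electronic energy at B3LYP-D3(BJ)/def2-SVP in the gas phase is 9.9 kcal/mol higher than counted from the separated molecules. One caution: in a basis of this size each partner borrows the other's basis functions once the two are close, which lowers the complex and the transition state by a few kcal/mol against the separated molecules (basis-set superposition).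

The level of theory is the other setting that varies here, on fixed geometries. With the saddle point and the minima on both sides kept as optimised at B3LYP-D3(BJ)/def2-SVP, the barrier in electronic energy above the separated molecules in the gas phase comes to 13.6 kcal/mol at B3LYP-D3(BJ)/def2-SVP, 12.7 kcal/mol at B3LYP-D3(BJ)/6-31G(d), 16.9 kcal/mol at PBE0-D3(BJ)/def2-SVP and 25.0 kcal/mol at ωB97M-V/def2-TZVP. Take the functional fixed and the basis changed: from B3LYP-D3(BJ)/def2-SVP to B3LYP-D3(BJ)/6-31G(d)//B3LYP-D3(BJ)/def2-SVP the barrier, counted from the separated molecules, moves by 0.9 kcal/mol: the two values count as about the same; both barriers are in electronic energy in the gas phase. Take the basis fixed and the functional changed: from B3LYP-D3(BJ)/def2-SVP to PBE0-D3(BJ)/def2-SVP//B3LYP-D3(BJ)/def2-SVP the barrier, counted from the separated molecules, rises by 3.3 kcal/mol; both barriers are in electronic energy in the gas phase.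

Where the step leads comes last. The step has a reaction energy of -48.0 kcal/mol at ωB97M-V/def2-TZVP//B3LYP-D3(BJ)/def2-SVP in the gas phase, in electronic energy, between the separate, relaxed molecules of the two sides. The blind forecast of -50.0 kcal/mol for the reaction energy in electronic energy between the separate, relaxed molecules of the two sides at ωB97M-V/def2-TZVP//B3LYP-D3(BJ)/def2-SVP in the gas phase was 2.0 kcal/mol too low, which counts as a hit. The path has a reaction energy of -52.0 kcal/mol at ωB97M-V/def2-TZVP//B3LYP-D3(BJ)/def2-SVP in the gas phase, in electronic energy, between the minima at the two ends of the path. The path also has a reaction energy of -50.9 kcal/mol at B3LYP-D3(BJ)/def2-SVP in the gas phase, in electronic energy, between the minima at the two ends of the path.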